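What does "the barrier" mean for the step `N(C(=O)OCC=C)c1[c:4](nc(C)c2c1cc(OC)c(c2)OC)[O-:8].[CH3:3][Br:7]>>[CH3:3][O:8][c:4]1nc(c2cc(OC)c(cc2c1NC(=O)OCC=C)OC)C.[Br-:7]`, when one saddle point can be quoted as several numbers?

O8-C3 forms and C3-Br7 breaks. In the substrate, O8 bears the formal negative charge and is bonded to C4, a ring carbon that is also bonded to the ring nitrogen. In the bromomethane, C3 carries three hydrogens and Br7. In the products, O8 is bonded to both C4 and C3, and Br7 stands alone as an anion. The drawing shows a displacement of halide from an alkyl halide by an aryloxide.

Three questions are open. How high is the saddle point? What happens to that number when the kind of energy changes? From which zero is it counted?

For the answer, barriers count from the isolated molecules, in gas-phase electronic energy, unless noted. Both energies and geometries stem from OrbMol v2, which is a neural network potential. On this convention, the step has a barrier of 2.1 kcal/mol, in electronic energy, above the isolated molecules. The barrier comes from a single starting conformer.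

The next kind of energy on hand is free energy, and its low modes receive a special treatment. In the treatment after Grimme, the entropy of each vibration lies between that of a harmonic oscillator and that of a free rotor, the softer vibrations coming closer to the rotor, while zero-point energy and enthalpy stay harmonic. With this treatment, this step has a barrier of 14.1 kcal/mol, in free energy (298 K and 1 atm, low modes treated after Grimme), above the separated molecules. Put as a shift, in free energy, the barrier from the separated molecules is 12.0 kcal/mol above its value in electronic energy.

The zero is the remaining question, and two partners offer two of them. Returning to the electronic energy, the second zero brings a barrier of 12.8 kcal/mol, in electronic energy, above the two partners' complex. Set side by side, counting from the two partners' complex instead of the separated molecules puts 10.7 kcal/mol on the electronic barrier. The same saddle point, on this second zero, also carries a barrier of 14.0 kcal/mol, in free energy, above the partners' complex. The potential mimics ωB97M-V with def2-TZVPD.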